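Let us walk through this case together, and begin with what the forecaster could see. It had the structures, the bonds that change, the level and the medium, and it had no number of the calculation. Here is the reaction it looked at: `C[Se:5]CC#N.C[C:1](=[O:2])[O:9][OH:7]>>C[Se@@:5](CC#N)=[O:7].C[C:1]([OH:2])=[O:9]`. The step drawn here, read from left to right, is an oxidation of a selenide to the selenoxide by a peracid. Partner A is `C[Se:5]CC#N`, which bears Se5, and partner B is `C[C:1](=[O:2])[O:9][OH:7]`, which bears C1, O2, H7, O7 and O9.

Read the drawing with me. Se5 carries a methyl group and a cyanomethyl group. In partner B, O7 carries H7 and is joined to O9, O9 is joined to C1, and C1 carries the carbonyl oxygen O2 and a methyl group. On the right of the arrow, O7 stands on Se5, the former H7 stands on O2, O2 is now single-bonded to C1, and O9 is double-bonded to C1. So two bonds form and two break: Se5-O7 and H7-O2 form, while O7-H7 and O7-O9 break. Keep those four in mind, because you will come back to each of them.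

What can you do with that much? The forecaster reasoned that the high-lying lone pair on Se5 should make the attack on O7 easy. It thought that the cyanomethyl group should raise the barrier somewhat and that the acetyl group should make O7 a reasonable electrophile. The forecaster inferred a figure for the barrier from these points. The forecaster reasoned that a strongly nucleophilic selenide and a very exothermic reaction should place the transition state early. It expected H7 to stay on O7 at a normal hydroxyl length. The forecaster pictured H7-O2 as a contact that should remain noncovalent. It guessed a length for each of these two distances.

Now to the calculation, starting with the energy and the convention behind it: what follows is electronic energy at B3LYP-D3(BJ)/def2-TZVP on geometries from B3LYP-D3(BJ)/def2-SVP in the gas phase wherever nothing else is named, with each barrier counted from the separated molecules. Which partner pays for reaching the saddle point? The electronic distortion energy of partner B at B3LYP-D3(BJ)/def2-SVP in the gas phase, 26.7 kcal/mol, is larger than that of partner A, 0.6 kcal/mol. The 0.6 kcal/mol of electronic energy to distort partner A, the 26.7 kcal/mol of electronic energy to distort partner B and the electronic interaction energy of -22.8 kcal/mol between them add up to the barrier of 4.5 kcal/mol in electronic energy above the separated molecules at B3LYP-D3(BJ)/def2-SVP in the gas phase. For the climb itself, the calculation arrives at a barrier of 4.3 kcal/mol in electronic energy above the separated molecules at B3LYP-D3(BJ)/def2-TZVP//B3LYP-D3(BJ)/def2-SVP in the gas phase. The blind forecast of 11.0 kcal/mol for the barrier in electronic energy above the separated molecules at B3LYP-D3(BJ)/def2-TZVP//B3LYP-D3(BJ)/def2-SVP in the gas phase lies 6.7 kcal/mol over the calculated value. Across the whole step you then have a -31.4 kcal/mol reaction energy in electronic energy between the separate, relaxed molecules of the two sides at B3LYP-D3(BJ)/def2-TZVP//B3LYP-D3(BJ)/def2-SVP in the gas phase.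

Next, the hydroxyl group on O7. The path opens with an O7-H7 distance of 0.99 Å at the reactant end of the path and reaches an O7-H7 distance of 1.01 Å at the transition state. The forecast of 1.02 Å for O7-H7 is 0.01 Å longer than the calculated value and counts as a hit. And the contact between H7 and O2? The product end has an H7-O2 distance of 1.02 Å at the product end of the path, and the saddle point has an H7-O2 distance of 1.64 Å at the transition state. The forecast of 1.65 Å for H7-O2 is 0.01 Å longer than the calculated value and counts as a hit.

What about the heavy atoms? The peroxide link shows an O7-O9 distance of 1.43 Å at the reactant end of the path and then an O7-O9 distance of 1.84 Å at the transition state. Selenium and oxygen meet at an Se5-O7 distance of 2.21 Å, on the way to an Se5-O7 distance of 1.67 Å at the product end of the path. The transition state has a single imaginary frequency of 275i cm-1, and the path has a single stage. Of the stretching of the four forming and breaking bonds in the imaginary mode, O7-O9 makes up 51%. Of the stretching of the four forming and breaking bonds in the imaginary mode, Se5-O7 makes up 45%.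

Two questions remain, and both need charges and bond orders. Charges are IAO charges and bond orders are Wiberg bond orders in the IAO basis, at B3LYP-D3(BJ)/def2-SVP. Where does the charge go? Of the two orbital gaps, the gap from the HOMO of partner B to the LUMO of partner A at B3LYP-D3(BJ)/def2-SVP, 7.1 eV, is larger than the gap from the HOMO of partner A to the LUMO of partner B at B3LYP-D3(BJ)/def2-SVP, 6.0 eV. Charge moves between the molecules as well: partner A has given up 0.45 e of charge at the transition state, and partner B has taken up 0.45 e of charge at the transition state. On the selenium atom you can compare a charge of 0.19 e on Se5 at the reactant end of the path with a charge of 0.55 e on Se5 at the transition state.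

How far along is each bond? The optimised structure has Se5-O7 with a bond order of 0.46 and O7-O9 with a bond order of 0.50. Measured against the whole path, Se5-O7 has made 40% of its change in bond order, and O7-O9 has made 49% of its change in bond order. For the two bonds to the proton, H7-O2 has made 15% of its change in bond order, and O7-H7 has made 9% of its change in bond order. The four forming and breaking bonds have made 28% of their change in bond order on average. The blind forecast that the transition state would be early holds: the transition state is early.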